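How high is the barrier of this step, when one saddle point can be quoted as several numbers?

Begin with the drawing: `[CH3:9][OH:3].C/[N:5]=[CH:4]/C1OCCO1>>[CH2:9]=[O:3].C[NH:5][CH2:4]C1OCCO1`. In the alcohol, C9 bears H9 and O3 bears H3. In the imine, N5 carries a methyl group and C4 carries a ring. That ring has five members, two of them oxygen. The step drawn here, read from left to right, is an uncatalysed transfer of two hydrogens from an alcohol to an imine. H9-C4 and H3-N5 form, while H9-C9 and O3-H3 break. C9-O3 rises to a double bond, and C4-N5 drops to a single bond.

The forecaster reasoned that no acid and no metal activates this transfer. It thought that the methyl group should do little to polarize the imine. The forecaster judged that the ring should help the incoming hydride only slightly. The forecaster argued that this alcohol is a poor hydride donor. The forecaster concluded that two bonds forming and two breaking at once should make a hard transfer. For the balance of the step, the forecaster argued that taking hydrogen from the alcohol should cost energy and that reducing the imine should repay somewhat more. It thought that the new bonds to hydrogen should be strong and that the imine pi bond should be weak. It reasoned that the balance should fall slightly on the side of the products.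

Now the numbers. Energies are given in electronic energy at ωB97M-V/def2-TZVP//B3LYP-D3(BJ)/def2-SVP in the gas phase, unless something else is named, and a barrier is counted from the separated molecules. The calculation arrives at a 29.7 kcal/mol barrier in electronic energy above the separated molecules at ωB97M-V/def2-TZVP//B3LYP-D3(BJ)/def2-SVP in the gas phase. The blind forecast of 40.0 kcal/mol for the barrier in electronic energy above the separated molecules at ωB97M-V/def2-TZVP//B3LYP-D3(BJ)/def2-SVP in the gas phase was 10.3 kcal/mol too high.

Now go through the kinds of energy one at a time. The vibrations enter with a 28.4 kcal/mol barrier in electronic energy with zero-point energy above the separated molecules at ωB97M-V/def2-TZVP//B3LYP-D3(BJ)/def2-SVP in the gas phase. The next kind brings a 27.2 kcal/mol barrier in enthalpy above the separated molecules at ωB97M-V/def2-TZVP//B3LYP-D3(BJ)/def2-SVP in the gas phase. The free energy of activation is the free energy of the saddle point minus that of the starting state, with thermal and entropy terms included. Here the saddle point stands at a 40.7 kcal/mol barrier in free energy (harmonic, 1 atm) above the separated molecules at ωB97M-V/def2-TZVP//B3LYP-D3(BJ)/def2-SVP in the gas phase. The treatment of low modes is a further choice, and it brings a 40.8 kcal/mol barrier in free energy (low modes after Grimme, 1 atm) above the separated molecules at ωB97M-V/def2-TZVP//B3LYP-D3(BJ)/def2-SVP in the gas phase. The standard state is another choice, with a 38.8 kcal/mol barrier in free energy (harmonic, 1 M) above the separated molecules at ωB97M-V/def2-TZVP//B3LYP-D3(BJ)/def2-SVP in the gas phase. Both choices applied give a 38.9 kcal/mol barrier in free energy (low modes after Grimme, 1 M) above the separated molecules at ωB97M-V/def2-TZVP//B3LYP-D3(BJ)/def2-SVP in the gas phase.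

So far every number has its zero at the separated molecules. The two partners also form a complex, and that offers a second zero. From there the calculation has a 38.5 kcal/mol barrier in electronic energy above the complex of the two partners at ωB97M-V/def2-TZVP//B3LYP-D3(BJ)/def2-SVP in the gas phase. The same zero yields a 37.0 kcal/mol barrier in free energy (harmonic, 1 atm) above the complex of the two partners at ωB97M-V/def2-TZVP//B3LYP-D3(BJ)/def2-SVP in the gas phase. The geometry level has its own gap between the two zeros. Counted from the complex of the two partners the barrier in electronic energy at B3LYP-D3(BJ)/def2-SVP in the gas phase is 14.4 kcal/mol higher than counted from the separated molecules. The depth of the complex is no sharp number here: in a double-zeta basis close partners borrow each other's basis functions, and that lowers both the complex and the transition state by a few kcal/mol against the separated molecules.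

That leaves the place where the step leads. The path has a reaction energy in electronic energy between the minima at the two ends of the path at ωB97M-V/def2-TZVP//B3LYP-D3(BJ)/def2-SVP in the gas phase that comes to 1.5 kcal/mol. The geometry level has a reaction energy in electronic energy between the minima at the two ends of the path at B3LYP-D3(BJ)/def2-SVP in the gas phase that comes to 1.1 kcal/mol. The step shows a reaction energy in electronic energy between the separate, relaxed molecules of the two sides at ωB97M-V/def2-TZVP//B3LYP-D3(BJ)/def2-SVP in the gas phase that comes to -2.2 kcal/mol. The blind forecast of -3.0 kcal/mol for the reaction energy in electronic energy between the separate, relaxed molecules of the two sides at ωB97M-V/def2-TZVP//B3LYP-D3(BJ)/def2-SVP in the gas phase was 0.8 kcal/mol too low, which counts as a hit.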